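The bonds that have to be made and broken carry their atom labels in the step as drawn: `C[C:6]#[N+:1][C-:2](Oc1ccccc1)[CH:8]=[CH2:4]>>C[C:6]1=[N:1][C:2](Oc2ccccc2)=[CH:8][CH2:4]1`. The step drawn here, read from left to right, is a 1,5-electrocyclisation of a C-vinyl nitrile ylide.

The reactant, `[CH2:4]=[CH:8][C-:2]([N+:1]#[C:6]C)Oc1ccccc1`, is an open-chain molecule with two formal charges on neighbouring atoms: plus on N1 and minus on C2. The product, `C[C:6]1=[N:1][C:2](Oc2ccccc2)=[CH:8][CH2:4]1`, is a neutral molecule with a five-membered ring. In the reactant, C6 and C4 stand at the two ends of a five-atom sequence that runs through N1, C2 and C8, and these five atoms make up the ring of the product. C6-C4 forms, and this new bond closes the ring. It is the one new bond of the step, and the drawing shows no pair of bonded atoms parted. C8-C4 drops to a single bond. C2-C8 rises to a double bond. The triple bond from C6 to nitrogen in the reactant is a double bond in the product. At the new bond, C6 bears a methyl group, and C4 is the methylene end of the vinyl group, with two hydrogens. C8 bears one hydrogen. The phenoxy group stands on C2 and is attached through its oxygen.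

For both reaction energies the reactant side's energy is taken off the product side's: a difference between the reactant and the product, each at its lowest located minimum; throughout this class one molecule becomes another; everything here is at B3LYP-D3(BJ)/def2-SVP in the gas phase, the geometries and harmonic frequencies too. This step's reaction energy is -43.7 kcal/mol in electronic energy and -41.7 kcal/mol with zero-point energy: a correction of +2.0 kcal/mol. The correction is a change in zero-point energy, the energy that every vibration keeps even at absolute zero: no molecule is gained or lost here, so the correction reflects stiffer or softer vibrations, not more or fewer of them. Across all classes, over 14,077 computed steps in which one molecule becomes another (none larger than 26 non-hydrogen atoms), 0.0 kcal/mol is the median correction, and from -0.9 kcal/mol to +1.8 kcal/mol lie four in five; a step of an unknown class can go by its electronic reaction energy alone, give or take 1.8 kcal/mol. +1.9 kcal/mol is the median correction of 99 counted steps of this one class; four in five of them lie from +1.6 kcal/mol to +2.1 kcal/mol; this step lies inside that range. The class's rule gives a further step's reaction energy with zero-point energy as its electronic reaction energy plus 1.9 kcal/mol, give or take 0.3 kcal/mol (how far that range reaches from its median); both margins are on the correction between the two kinds of energy, neither on the level's own error. Worked on this step, the rule by the count of molecules keeps -43.7 kcal/mol; computed: -41.7 kcal/mol; 2.0 kcal/mol apart, outside the count's margin of 1.8 kcal/mol. By the class's median, -43.7 kcal/mol plus 1.9 kcal/mol, the estimate for this step is -41.8 kcal/mol: a gap of 0.1 kcal/mol to the computed -41.7 kcal/mol, inside the class's margin of 0.3 kcal/mol; on this step the class's rule is the closer of the two. With the geometries unchanged, a better level, ωB97M-V/def2-TZVP, gives this step an electronic reaction energy of -52.5 kcal/mol.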